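`N/C(O)=C(/O)[C:3](N)([OH:1])[CH3:4]`

You begin with the ring of four atoms at the saddle point, C3, O1, H1 and C4, and with the step they belong to: `N/C(O)=C(/O)[C:3](N)([OH:1])[CH3:4]>>N/C(O)=C(/O)[C:3](N)=[O:1].[CH4:4]`. The steps classed with this one are steps that start from one molecule, taken from two public data sets and computed anew; they share one pattern of bonds with it: a carbon-hydrogen bond forms, a carbon-carbon bond breaks, a hydrogen-oxygen bond breaks and a carbon-oxygen single bond becomes a double bond. For the class it counts which bonds change and which of them share an atom, nothing else in the molecule; no member has more than 10 non-hydrogen atoms.

What do you have on the left? One open chain of four carbons, `[CH3:4][C:3](N)([OH:1])/C(O)=C(\N)O`. At its end stands the methyl group C4, bonded to C3. C3 carries four groups: that methyl group, an amino group, the hydroxyl group O1-H1 and a carbon of the carbon-carbon double bond. That alkene carbon bears a hydroxyl group, and the other alkene carbon bears an amino group and a second hydroxyl group.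

What do the remaining reacting atoms bear? O1 is bonded to C3 and H1 alone, and C4 bears three hydrogens besides its bond to C3.

Which bonds change? At the hydrogen, O1-H1 breaks and C4-H1 forms. At the carbon, C3-C4 breaks and C3-O1 rises to a double bond.

What is new on the right? You read two molecules there. One is methane, `[CH4:4]`, where C4 bears four hydrogens, the former H1 among them. The other is `N[C:3](=[O:1])/C(O)=C(\N)O`, an amide in which C3 bears the carbonyl oxygen O1, the amino group and the alkene carbon.

The two barriers told here count from the minimum at the reactant end of the path; in this class one molecule passes through the saddle point; all at B3LYP-D3(BJ)/def2-SVP in the gas phase, the geometries and harmonic frequencies too. A barrier with zero-point energy is the electronic barrier plus the change in the energy that vibrations retain at absolute zero. This step has an electronic barrier of 60.9 kcal/mol; with zero-point energy it stands at 55.0 kcal/mol: a correction of -5.9 kcal/mol. Over 191 counted steps of the class: a median correction of -4.9 kcal/mol, -5.7 kcal/mol to -3.9 kcal/mol for four in five; this step's correction lies under that range. On a further step of the class take 4.9 kcal/mol off the electronic barrier and keep a margin of 1.0 kcal/mol: that held in at least four of five counted steps. Here: 60.9 kcal/mol less 4.9 kcal/mol leaves 56.0 kcal/mol, against 55.0 kcal/mol computed: 1.0 kcal/mol apart, inside the margin; the margin is the longer of that range's two sides from the median, so a step beyond the end nearer the median can still lie inside it. With the geometries unchanged, a better level, ωB97M-V/def2-TZVP, gives this step an electronic barrier of 68.4 kcal/mol.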